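Note to self: start with the groups, on `C[C:10](=[O:8])[C:9](C1CCC1)=[C:6]=[O:5]` and `FC(F)(F)[CH:1]=[O:7]`. In the ketene partner, C9 carries the cyclobutyl group and stands between two carbons. On one side is C6, the ketene carbon, drawn with double bonds to C9 and to O5. On the other side is C10, the ketone carbon, which bears a methyl group and has a double bond to O8. In the aldehyde, C1 carries one hydrogen and the trifluoromethyl group, and has a double bond to O7.

Now the other side of the arrow: `C[C:10]1=[C:9](C2CCC2)[C:6](=[O:5])[O:7][C@@H:1](C(F)(F)F)[O:8]1`. Walk round its ring: C10, C9, C6, O7, C1, O8 and back to C10. That makes six ring atoms, two of them oxygens bonded to C1. The ketene partner brings four of these atoms, O8, C10, C9 and C6, and the aldehyde brings C1 and O7. The methyl group stays on C10, the cyclobutyl group stays on C9, and the trifluoromethyl group stays on C1. O5 stays outside the ring, still drawn with a double bond to C6.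

So which bonds have to form? Two: O8-C1 joins the ketone oxygen to the aldehyde carbon, and C6-O7 joins the aldehyde oxygen to the ketene carbon. Both belong to the same step as drawn. What happens to the double bonds? O8-C10 drops to a single bond, C9-C6 drops to a single bond, and C1-O7 drops to a single bond. C10-C9 rises to a double bond, which puts the ring's one carbon-carbon double bond between the methyl-bearing and the cyclobutyl-bearing carbons.

How high is the barrier of this step?

Energies are electronic, at B3LYP-D3(BJ)/def2-SVP; the barrier is counted from the complex of the two partners; each number in a solvent rests on single points at the gas-phase geometries and is set against the gas phase; 0.5 kcal/mol or less counts as about the same. The calculation finds a barrier of 9.5 kcal/mol in the gas phase for the ring closure. In the conductor-like model acetonitrile lowers the barrier by 0.5 kcal/mol and toluene lowers it by 0.3 kcal/mol: both count as about the same as in the gas phase. In SMD acetonitrile lowers the barrier by 0.8 kcal/mol and toluene lowers it by 0.3 kcal/mol: the second counts as about the same as in the gas phase. For each solvent the two continuum models, the conductor-like one and SMD, give barriers within 0.5 kcal/mol of each other. By charge is meant the IAO charge. As drawn, C1 and O7 are the aldehyde carbon and its oxygen, C6 and O5 the ketene carbon and its oxygen, C9 the carbon with the cyclobutyl group, and C10 and O8 the ketone carbon and its oxygen; at these atoms O8-C1 and C6-O7 form, O8-C10, C9-C6 and C1-O7 drop to single bonds, and C10-C9 rises to a double bond. At the transition state the labelled atoms bear about as much charge, signs aside, as at the reactant end of the path. Of every 100 steps computed alike whose labelled atoms bear about as much charge, signs aside, at the transition state, acetonitrile in the conductor-like model lowers the barrier in 47, leaves it about the same in 35 and raises it in 18: this step is one of the 35 with about the same barrier; in SMD acetonitrile lowers this step's barrier.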